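Question: in a chain of two computed steps that begins with `CC#N` and `CC(=O)C(N)O`, which bonds change in each step, what does each saddle point look like, and how high does it lie?

The first side holds two molecules. `CC#N`, with labels `C[C:6]#[N:11]`, is a nitrile: a methyl group stands on C6, and C6 is drawn with a triple bond to N11. Neither C6 nor N11 bears a hydrogen. `CC(=O)C(N)O`, with labels `C[C:3](=[O:4])[CH:2](N)[OH:8]`, has a methyl group on the ketone carbon C3. C3 is doubly bonded to O4 and singly bonded to C2. C2 has four neighbours: C3, the nitrogen of an amino group, the hydrogen Ha and the hydroxyl oxygen O8. O8 in turn bears Hb. The molecule thus shows two oxygen functions side by side, a ketone at C3 and a hydroxyl group at C2.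

Which of several like atoms carries a label into the next step is our convention, no finding; otherwise an atom keeps its label throughout. From the first structure to the last, by the labels: C3-Ha and O4-Hb are there at the end and were not at the start; C2-Ha and O8-Hb were there at the start and are not at the end; C6-Ha and N11-Hb form and break again on the way.

What does the nitrile do in each of the two steps? How far has each changing bond come at each saddle point, and how high are the two barriers?

In step 1 C6-Ha and N11-Hb form and C2-Ha and O8-Hb break. In the reactants both hydrogens sit on the hydroxy ketone, one on carbon and one on oxygen; in the products both sit on what was the nitrile. At the saddle point the reacting atoms C2, Ha, C6, N11, Hb and O8 form a ring of six atoms. The product side is `[H]/N=C/C`, with labels `C/[CH:6]=[N:11]/[H]`, and `CC(=O)C(N)=O`, with labels `C[C:3](=[O:4])[C:2](N)=[O:8]`. In the imine C6 bears Ha and N11 bears Hb, and the two atoms are drawn with a double bond where the nitrile had a triple one. In the partner C2-O8 rises to a double bond. C2 keeps its amino group and its bond to C3. That makes it an amide carbon, and it stands next to the ketone group of C3 and O4, which is drawn alike on both sides of this step.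

All energies here are electronic energies, without zero-point or thermal corrections, at B3LYP-D3/TZVP in the gas phase; a barrier counts from the side before its step, each molecule optimised on its own. The RGD1 data set reports no path followed from any of these saddle points at a DFT level: it tied each to its reaction by a trained classifier; the energies, at B3LYP-D3/TZVP, are the set's; the bond orders and charges, at B3LYP-D3(BJ)/def2-SVP on its geometries, are ours.

For this double hydrogen transfer the calculation finds a barrier of 29.9 kcal/mol for step 1. The balance between the two sides is a reaction energy of -7.8 kcal/mol for step 1. The way back meets a reverse barrier of 37.7 kcal/mol for step 1.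

How far has each bond of the ring come at the saddle point? Here by bond order is meant the Wiberg bond order in the IAO basis, by charge the IAO charge, at B3LYP-D3(BJ)/def2-SVP on the data set's geometries. The two forming bonds show a C6-Ha bond order of 0.46 at the saddle point of step 1 and an N11-Hb bond order of 0.36. The two breaking bonds show a C2-Ha bond order of 0.42 and an O8-Hb bond order of 0.52. The two remaining bonds of the ring have a C2-O8 bond order of 1.21 and a C6-N11 bond order of 2.35. The optimised geometry has lengths of 1.35 Å for C6-Ha and 1.38 Å for N11-Hb and 1.41 Å for C2-Ha and 1.13 Å for O8-Hb.

The second step takes these two products as its reactants. The dicarbonyl compound `CC(=O)C(N)=O` offers two carbon-oxygen double bonds, that of the amide and that of the ketone. Which of them takes part?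

In step 2 C3-Ha and O4-Hb form and C6-Ha and N11-Hb break. The reacting group is the ketone, C3 and O4; the amide group at C2 is drawn alike on both sides of this step. At the saddle point the reacting atoms C3, Ha, C6, N11, Hb and O4 form a ring of six atoms. The product side is `C[C:6]#[N:11]` and `CC(O)C(N)=O`, the latter with labels `C[CH:3]([OH:4])[C:2](N)=[O:8]`. In it C3 bears Ha and O4 bears Hb, and C3-O4 drops to a single bond. C3 is an alcohol carbon with a methyl group, a hydrogen, a hydroxyl group and the amide carbon C2 as its four neighbours. In the nitrile C6 and N11 are drawn with a triple bond, with neither hydrogen on them. The nitrile `CC#N` stands on the first side of this chain and on the last.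

Computed for this transfer is a barrier of 25.0 kcal/mol for step 2. Between its two sides stands a reaction energy of -6.5 kcal/mol for step 2. The way back meets a reverse barrier of 31.5 kcal/mol for step 2.

What does this ring look like at its saddle point? The two forming bonds show a C3-Ha bond order of 0.48 at the saddle point of step 2 and an O4-Hb bond order of 0.37. The two breaking bonds show a C6-Ha bond order of 0.43 and an N11-Hb bond order of 0.52. The two remaining bonds of the ring have a C6-N11 bond order of 2.32 and a C3-O4 bond order of 1.29. The geometry has lengths of 1.34 Å for C3-Ha and 1.28 Å for O4-Hb and 1.37 Å for C6-Ha and 1.22 Å for N11-Hb.

With the last side reached, the two steps can be set on one scale.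

We have joined these steps, which the data set holds as separate entries: one entry's product side is the next entry's reactant side, and its energies in the two entries agree within 0.05 kcal/mol. The numbers do not say that a molecule would take this road.

The second step shows how a height is built: the products of step 1 lie 7.8 kcal/mol below the starting molecules; step 2's barrier is 25.0 kcal/mol; so its saddle point lies 17.2 kcal/mol above the starting molecules. On the top of the profile: the highest point of this chain is the saddle point of step 1, 29.9 kcal/mol above the starting molecules. On the last side: this chain ends 14.3 kcal/mol below the starting molecules. Step 1 has the largest barrier, 29.9 kcal/mol, which is also the largest rise to any later saddle point: judged by electronic energy, it is the slowest step of this chain.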